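`COC(=O)C[C:5]#[N+:4][S-:8].CC(=O)O[CH:7]=[CH2:2]`

Let us begin with what the board shows. On the left stands `COC(=O)C[C:5]#[N+:4][S-:8]`: C5 carries a methylene with the ester group on it, N4 sits between C5 and S8, and S8 is the terminal atom. Its partner is an alkene, and C2 of that alkene is a bare methylene end in both members. The other alkene carbon, C7, carries the group we vary: an acetoxy group in `[CH2:2]=[CH:7]OC(C)=O` and a methyl group in `[CH2:2]=[CH:7]C`. The bonds that form are C5-C2 and S8-C7. The varied group stands directly on an atom that gains a bond. In the acetoxy member an oxygen is bonded to C7; in the methyl member a carbon is. The products, `COC(=O)CC1=NS[C@H](OC(C)=O)C1` and `COC(=O)CC1=NS[C@H](C)C1`, each hold a five-membered ring.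

What would one expect from these structures alone? The forecaster reasoned that a methyl group on C7 would raise the alkene's donor level only slightly. It expected the oxygen of the acetoxy group to give a lone pair to the double bond, and it thought the acetyl would pull only part of that back. The forecaster concluded that the acetoxy alkene should have the higher donor orbital and the stronger interaction with C5. It expected the lower barrier for the acetoxy member and guessed a size for the gap between the two.

The level is ωB97M-V/def2-TZVP//B3LYP-D3(BJ)/def2-SVP in the gas phase and the energies are given in electronic energy, unless something else is named; a barrier is counted from the separated molecules. On the order of the two barriers, the blind forecast that the acetoxy member would have the lower barrier holds: the barrier in electronic energy above the separated molecules at ωB97M-V/def2-TZVP//B3LYP-D3(BJ)/def2-SVP in the gas phase for the methyl member, 9.2 kcal/mol, is higher than that for the acetoxy member, 7.1 kcal/mol. The blind forecast of 2.0 kcal/mol for the gap by which the acetoxy member would lie below the other, both barriers taken in electronic energy above the separated molecules at ωB97M-V/def2-TZVP//B3LYP-D3(BJ)/def2-SVP in the gas phase, came out 0.1 kcal/mol too small, which counts as a hit. Setting the members side by side, the barrier in electronic energy above the separated molecules at ωB97M-V/def2-TZVP//B3LYP-D3(BJ)/def2-SVP in the gas phase of the acetoxy member lies 2.1 kcal/mol below that of the methyl member.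

Now we look at each saddle point in turn. The charges are IAO charges and the bond orders are of Wiberg's kind, in the IAO basis, at B3LYP-D3(BJ)/def2-SVP. The varied group stands on C7. The bond to ask about next is S8-C7, and we keep C5-C2 beside it on the board. The saddle point of the acetoxy member shows lengths of 2.19 Å for C5-C2 and 2.84 Å for S8-C7 at the transition state of the acetoxy member, and that of the methyl member shows lengths of 2.22 Å for C5-C2 and 2.86 Å for S8-C7 at the transition state of the methyl member. Along the path, the transition state is early in both members. The two members are about the same in the S8-C7 distance, the charge on C5 and the charge on S8, all at the transition state.

Our attention turns to the two alkene carbons, member against member. At the carbon that bears the group, the charge on C7 at the transition state of the acetoxy member, 0.06 e, is more positive than that at the transition state of the methyl member, -0.10 e. At the methylene end, the charge on C2 at the transition state of the acetoxy member, -0.35 e, is more negative than that at the transition state of the methyl member, -0.32 e.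

Then we go to the end of the step, where the ring is closed. There, the reaction energy in electronic energy between the separate, relaxed molecules of the two sides at ωB97M-V/def2-TZVP//B3LYP-D3(BJ)/def2-SVP in the gas phase for the methyl member, -55.9 kcal/mol, and that for the acetoxy member, -55.8 kcal/mol, are about the same.

We close on a second pair of barriers: the barrier in electronic energy above the separated molecules at B3LYP-D3(BJ)/def2-SVP in the gas phase for the acetoxy member, 0.9 kcal/mol, is lower than that for the methyl member, 4.7 kcal/mol.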